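A: The forecaster could see the structures, the bonds that change, the level and the medium. It could see no number of the calculation.

B: Then start with the drawing.

A: The step as drawn is `COc1ccccc1[C:7]1=[C:3](C#N)[C@H:5]2O[C@@H:8]1[CH:2]=[CH:1]2>>COc1ccccc1[C:7]#[C:3]C#N.o1[cH:5][cH:1][cH:2][cH:8]1`.

As drawn, from left to right, this step is a retro-Diels-Alder loss of an alkyne from a 7-oxanorbornadiene to a furan.

B: Read the reactant for me, atom by atom.

A: An oxygen bridges C5 and C8. C5 is also bonded to C3 and C1, and C8 to C7 and C2. C7 and C3 are joined by a double bond, and so are C1 and C2. The cyano group stands on C3 and the methoxyphenyl group on C7. C5-C3 and C8-C7 are the two bonds that break. C7 and C3 leave as the alkyne, and C5, C1, C2, C8 and the oxygen remain as the furan ring. In that ring C5-C1 and C2-C8 rise to double bonds, and C1-C2 drops to a single bond; in the alkyne C7-C3 rises to a triple bond.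

B: What was the thinking on the barrier?

A: The forecaster reasoned that the step would have to cut ordinary single bonds. It expected the gain of the furan ring to lower that cost. It also thought that the electron-poor alkyne would be a good partner to lose. From this it inferred a figure for the barrier in free energy.

B: And the two breaking bonds?

A: The forecaster reasoned that the cyano group on C3 would stabilise electron density at that carbon as C5-C3 loosened. It thought that the methoxyphenyl group on C7 would be a weaker acceptor. It expected C5-C3 to be the longer of the two at the transition state.

B: What about the position of the saddle point along the path?

A: The forecaster reasoned that the step should be favourable in free energy. It expected the breaking bonds to be stretched only in part at the saddle point. It also expected the furan ring to be still short of planar there. So the transition state should be early.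

B: On to the calculation. What kind of path does it find?

A: The path runs in one stage.

B: How high is the climb?

A: The convention comes with the answer: the level is ωB97M-V/def2-TZVP//B3LYP-D3(BJ)/def2-SVP in the gas phase and the energies are given in free energy (low modes after Grimme, 1 M), unless something else is named; a barrier is counted from the minimum at the reactant end of the path. On the geometries optimised at B3LYP-D3(BJ)/def2-SVP, the saddle point's and those of the minima on both sides, the barrier in free energy (low modes after Grimme, 1 M) above the minimum at the reactant end of the path in the gas phase comes to 30.3 kcal/mol at B3LYP-D3(BJ)/def2-SVP, 29.0 kcal/mol at B3LYP-D3(BJ)/def2-TZVP, 36.0 kcal/mol at PBE0-D3(BJ)/def2-SVP, 38.2 kcal/mol at ωB97X-D/def2-SVP and 37.5 kcal/mol at ωB97M-V/def2-TZVP. The blind forecast of 30.0 kcal/mol for the barrier in free energy (low modes after Grimme, 1 M) above the minimum at the reactant end of the path at ωB97M-V/def2-TZVP//B3LYP-D3(BJ)/def2-SVP in the gas phase came out 7.5 kcal/mol too low.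

B: And with a continuum medium around the molecule?

A: Going from the gas phase to the SMD (solvation model based on density) continuum model of acetonitrile at B3LYP-D3(BJ)/def2-SVP, in electronic energy, moves the barrier, counted from the reactant at its lowest located minimum, by 0.0 kcal/mol, which counts as about the same. Going from the gas phase to the SMD (solvation model based on density) continuum model of toluene at B3LYP-D3(BJ)/def2-SVP, in electronic energy, moves the barrier, counted from the reactant at its lowest located minimum, by 0.3 kcal/mol, which counts as about the same.

B: What about the step as a whole?

A: The two ends of the path are linked by a reaction energy in free energy (low modes after Grimme, 1 M) between the minima at the two ends of the path at ωB97M-V/def2-TZVP//B3LYP-D3(BJ)/def2-SVP in the gas phase that comes to 8.2 kcal/mol. At this level and between these minima, the forecast that the step would be favourable in free energy does not hold.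

B: Now the geometry. What are the breaking bonds like in the two structures?

A: The optimised reactant has C5-C3 at 1.56 Å at the reactant end of the path and C8-C7 at 1.56 Å. The saddle point shows C5-C3 at 2.25 Å at the transition state. The forecast of 2.28 Å for C5-C3 came out 0.03 Å too long, which counts as a hit. The partner bond stands with C8-C7 at 2.08 Å. The forecast of 2.14 Å for C8-C7 came out 0.06 Å too long, which counts as a hit.

B: And the motion across the saddle point?

A: The computed structure has a single imaginary frequency of 440i cm-1. Of the stretching of the two breaking bonds in the imaginary mode, C5-C3 makes up 42%, and of the stretching of the two breaking bonds in the imaginary mode, C8-C7 makes up 58%.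

B: What else describes that structure?

A: The charges are IAO charges and the bond orders are of Wiberg's kind, in the IAO basis, at B3LYP-D3(BJ)/def2-SVP. The breaking bonds show a C5-C3 bond order of 0.32 at the transition state and a C8-C7 bond order of 0.42. C5-C3 stands at 66% of its change in bond order, and C8-C7 stands at 56% of its change in bond order. The two breaking bonds have made 61% of their change in bond order on average. The calculation also assigns a synchronicity of 0.92 at the transition state.

B: And the bonds of the ring and of the alkyne?

A: The ring carries a C5-C1 bond order of 1.32 at the transition state, a C2-C8 bond order of 1.28 and a C1-C2 bond order of 1.54. The alkyne unit has a C7-C3 bond order of 2.15.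

B: Where does that put the saddle point on the path?

A: The blind forecast that the transition state would be early does not hold: the saddle point is late.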